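Six atoms carry every change in `C1CC([C:7]([S:2][CH2:9][CH:8]=[CH2:4])=[CH2:3])C1>>C1CC([C:7](=[S:2])[CH2:3][CH2:4][CH:8]=[CH2:9])C1`: S2, C7, C3, C4, C8 and C9. In the reactant `[CH2:4]=[CH:8][CH2:9][S:2][C:7](=[CH2:3])C1CCC1` they form an open chain, in which S2 links the vinyl carbon C7 to the allyl methylene C9, and the two methylene ends C3 and C4 are unbonded. At the transition state the reacting atoms form a ring of six atoms, in the boat shape. C3-C4 forms and S2-C9 breaks. C7-S2 rises to a double bond and C9-C8 rises to a double bond. C3-C7 drops to a single bond and C8-C4 drops to a single bond. The cyclobutyl group on C7 stays as it is, and the product is `C=CCCC(=S)C1CCC1`.

How high does this one saddle point lie, and how does the answer depend on the kind of energy quoted and on the starting point of the count? A convention comes first: energies are given in electronic energy at ωB97M-V/def2-TZVP//B3LYP-D3(BJ)/def2-SVP in the gas phase, unless something else is named, and a barrier is counted from the reactant at its lowest located minimum. Under it, the calculation finds a barrier in electronic energy above the reactant at its lowest located minimum at ωB97M-V/def2-TZVP//B3LYP-D3(BJ)/def2-SVP in the gas phase that comes to 30.5 kcal/mol.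

The kinds of energy are taken in turn, starting from the bare electronic energy. With the vibrational ground level included, going from electronic energy to electronic energy with zero-point energy at B3LYP-D3(BJ)/def2-SVP in the gas phase moves the barrier, counted from the reactant at its lowest located minimum, by 0.2 kcal/mol, which counts as about the same. With the thermal terms, going from electronic energy to enthalpy at B3LYP-D3(BJ)/def2-SVP in the gas phase moves the barrier, counted from the reactant at its lowest located minimum, by 0.8 kcal/mol, which counts as about the same. The free energy of activation is the difference in free energy between the transition state and the chosen starting point, and it is the quantity that enters the rate constant of transition state theory. In the harmonic treatment, going from electronic energy to free energy (harmonic, 1 atm) at B3LYP-D3(BJ)/def2-SVP in the gas phase raises the barrier, counted from the reactant at its lowest located minimum, by 1.4 kcal/mol. What does another handling of the low modes do to this step? The computed answer is that going from electronic energy to free energy (low modes after Grimme, 1 atm) at B3LYP-D3(BJ)/def2-SVP in the gas phase moves the barrier, counted from the reactant at its lowest located minimum, by 0.7 kcal/mol, which counts as about the same. On the final energies these two treatments appear as a barrier in free energy (harmonic, 1 atm) above the reactant at its lowest located minimum at ωB97M-V/def2-TZVP//B3LYP-D3(BJ)/def2-SVP in the gas phase that comes to 31.9 kcal/mol and a barrier in free energy (low modes after Grimme, 1 atm) above the reactant at its lowest located minimum at ωB97M-V/def2-TZVP//B3LYP-D3(BJ)/def2-SVP in the gas phase that comes to 31.2 kcal/mol.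

Next comes the starting point of the count. The step has a single reactant molecule, and the path from the saddle point ends in a minimum of its own on the reactant side. Counted from there, the saddle point has a barrier in electronic energy above the minimum at the reactant end of the path at ωB97M-V/def2-TZVP//B3LYP-D3(BJ)/def2-SVP in the gas phase that comes to 30.5 kcal/mol.

The standard state remains. For it the optimised structures yield a barrier in free energy (low modes after Grimme, 1 M) above the reactant at its lowest located minimum at ωB97M-V/def2-TZVP//B3LYP-D3(BJ)/def2-SVP in the gas phase that comes to 31.2 kcal/mol.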